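I begin at the reactant end of the path, with the anion and its labelled atoms. The step as drawn is `COc1ccc2[c:10]([C:6](=[O:9])[O-:4])[n:7][o:2][c:1]2c1>>COc1ccc([C:10]#[N:7])[c:1]([O-:2])c1.[C:6](=[O:9])=[O:4]`. As drawn, from left to right, this step is a Kemp decarboxylation, in which a 1,2-benzisoxazole-3-carboxylate loses carbon dioxide in one step as the N-O bond breaks.

I read the left side. A five-membered ring holds C10, N7, O2, C1 and one unlabelled ring-fusion carbon. It shares an edge with a six-membered benzene ring. That ring carries a methoxy group, and the group stays untouched on both sides of the arrow. C10 bears the carboxylate group: C6, double-bonded to O9 and single-bonded to O4. The formal negative charge sits on O4.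

Now the right side. `COc1ccc([C:10]#[N:7])[c:1]([O-:2])c1` has a cyano group, with C10 triple-bonded to N7. C1 keeps O2, and O2 now carries the negative charge. Carbon dioxide, `[O:9]=[C:6]=[O:4]`, is built from C6, O9 and O4, and it carries no charge.

I write down what must go. C6-C10 breaks. N7-O2 breaks. The five-membered ring is open on the right side, so that second break is the ring-opening one. I track these two bonds from here on.

I need numbers now, so I fix what they mean. The level is B3LYP-D3(BJ)/ma-def2-SVP (with p functions on hydrogen) in a conductor-like polarizable continuum model of acetonitrile and the energies are given in electronic energy, unless something else is named; a barrier is counted from the minimum at the reactant end of the path; the geometries were optimised in that medium too. By bond order is meant the Wiberg bond order in the IAO basis, by charge the IAO charge.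

I look at C6-C10 and N7-O2 on the climb. At 27% of the stretch of the path in which the bonds change the electronic energy at B3LYP-D3(BJ)/ma-def2-SVP (with p functions on hydrogen) in a conductor-like polarizable continuum model of acetonitrile is 13.6 kcal/mol above the minimum at the reactant end of the path, with C6-C10 at 1.61 Å (bond order 0.78), N7-O2 at 1.79 Å (0.73).

Where does the transition state lie? The transition state comes at 56% of the stretch of the path in which the bonds change. Judged by how far the bond changes have come at the transition state, 56% on average (under 40% early, over 60% late), the transition state is central; the per cent of the stretch says where it lies on the way, which is another measure.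

Which of my two bonds is further on at that saddle point? At the transition state, C6-C10 is less advanced than N7-O2.

How high is it? The calculation gives a barrier in electronic energy above the minimum at the reactant end of the path at B3LYP-D3(BJ)/ma-def2-SVP (with p functions on hydrogen) in a conductor-like polarizable continuum model of acetonitrile that comes to 20.3 kcal/mol. Beside it stands a barrier in electronic energy above the minimum at the reactant end of the path at ωB97M-V/def2-TZVP//B3LYP-D3(BJ)/ma-def2-SVP (with p functions on hydrogen) in a conductor-like polarizable continuum model of acetonitrile that comes to 27.7 kcal/mol.

Next I settle the sequence. Do the two bonds change together or one after the other? Along the path N7-O2 changes before C6-C10. Along the path the bonds change in one stage. I want the midpoint of each bond as well. N7-O2 is half changed at 43% of the stretch of the path in which the bonds change, and C6-C10 is half changed at 59% of that stretch.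

I return to C6-C10 and N7-O2 on the far side of the saddle point. At 75% of the stretch of the path in which the bonds change the electronic energy at B3LYP-D3(BJ)/ma-def2-SVP (with p functions on hydrogen) in a conductor-like polarizable continuum model of acetonitrile is 16.0 kcal/mol above the minimum at the reactant end of the path, with C6-C10 at 2.01 Å (bond order 0.25), N7-O2 at 2.32 Å (0.14).

The point at 75% of that stretch is not the path's end: its energy stands 40.9 kcal/mol above the minimum at the product end of the path. The step has a reaction energy in electronic energy between the minima at the two ends of the path at B3LYP-D3(BJ)/ma-def2-SVP (with p functions on hydrogen) in a conductor-like polarizable continuum model of acetonitrile that comes to -24.9 kcal/mol.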